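What sits on the atoms that react? The drawn step is `CO[C@@H:1]1[CH:7]=[C:5](O[Si](C)(C)C)[C:3]1=O>>CO/[CH:1]=[CH:7]/[C:5](O[Si](C)(C)C)=[C:3]=O`. C1 bears a methoxy group and one hydrogen, C5 bears a trimethylsilyloxy group, C3 bears the carbonyl oxygen, and C7 bears one hydrogen. The reactant is a four-membered ring. The step drawn here, read from left to right, is an electrocyclic ring opening of a cyclobutenone to a vinylketene. Which bonds have to change? C3-C1 breaks, C7-C1 rises to a double bond, C3-C5 rises to a double bond, and C5-C7 drops to a single bond.

What could anyone anticipate from this drawing, before any energy is known? One would expect the methoxy group on C1 to rotate outward, and its lone pair should help the breaking bond open. The forecaster reasoned that this would put the barrier clearly below that of an unsubstituted cyclobutenone. It argued that the silyloxy group and the conjugated open chain should favour the open form. The forecaster judged that release of the small ring and this conjugation would roughly cancel the cost of the cumulated ketene. It expected the open form to lie slightly above the ring.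

Two things have to be known: how high the climb is, and where it ends. The count needs a convention first: barriers are counted from the reactant at its lowest located minimum; unless something else is named they are given in electronic energy, in the gas phase, at ωB97M-V/def2-TZVP//B3LYP-D3(BJ)/def2-SVP. For this step the calculation finds a barrier of 31.9 kcal/mol in electronic energy above the reactant at its lowest located minimum at ωB97M-V/def2-TZVP//B3LYP-D3(BJ)/def2-SVP in the gas phase. The blind forecast of 25.0 kcal/mol for the barrier in electronic energy above the reactant at its lowest located minimum at ωB97M-V/def2-TZVP//B3LYP-D3(BJ)/def2-SVP in the gas phase came out 6.9 kcal/mol too low.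

Is that number tied to its zero? A second starting point exists where the path itself begins. From there the path shows a barrier of 31.2 kcal/mol in electronic energy above the minimum at the reactant end of the path at ωB97M-V/def2-TZVP//B3LYP-D3(BJ)/def2-SVP in the gas phase.

Does the number rest on one level alone? The geometries can stay while the energies are taken again. On the geometries optimised at B3LYP-D3(BJ)/def2-SVP, the saddle point's and those of the minima on both sides, the barrier in electronic energy above the reactant at its lowest located minimum in the gas phase comes to 27.1 kcal/mol at B3LYP-D3(BJ)/def2-SVP, 31.8 kcal/mol at M06-2X/6-31G(d), 32.4 kcal/mol at ωB97X-D/6-311+G(d,p), 33.0 kcal/mol at ωB97X-D/def2-SVP and 31.9 kcal/mol at ωB97M-V/def2-TZVP. How far does each level move from the geometry's own? In electronic energy in the gas phase, the change from B3LYP-D3(BJ)/def2-SVP to M06-2X/6-31G(d)//B3LYP-D3(BJ)/def2-SVP raises the barrier, counted from the reactant at its lowest located minimum, by 4.7 kcal/mol. The next two levels share one functional and differ in the basis set. For the first of the pair, in electronic energy in the gas phase, the change from B3LYP-D3(BJ)/def2-SVP to ωB97X-D/6-311+G(d,p)//B3LYP-D3(BJ)/def2-SVP raises the barrier, counted from the reactant at its lowest located minimum, by 5.3 kcal/mol. For the other of the two, in electronic energy in the gas phase, the change from B3LYP-D3(BJ)/def2-SVP to ωB97X-D/def2-SVP//B3LYP-D3(BJ)/def2-SVP raises the barrier, counted from the reactant at its lowest located minimum, by 6.0 kcal/mol.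

That leaves the second question: where does the step lead? The step has a reaction energy of 11.7 kcal/mol in electronic energy between the minima at the two ends of the path at ωB97M-V/def2-TZVP//B3LYP-D3(BJ)/def2-SVP in the gas phase. It also has a reaction energy of 10.1 kcal/mol in electronic energy between the minima at the two ends of the path at B3LYP-D3(BJ)/def2-SVP in the gas phase. The reaction carries a reaction energy of 11.5 kcal/mol in electronic energy between the separate, relaxed molecules of the two sides at ωB97M-V/def2-TZVP//B3LYP-D3(BJ)/def2-SVP in the gas phase. The blind forecast of 1.0 kcal/mol for the reaction energy in electronic energy between the separate, relaxed molecules of the two sides at ωB97M-V/def2-TZVP//B3LYP-D3(BJ)/def2-SVP in the gas phase came out 10.5 kcal/mol too low.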